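`CC(=O)C(C)(C)[c:2]1[n:8][s:4][c:1](=O)[o:6]1>>CC(=O)C(C)(C)[C:2]#[N+:8][S-:4].O=[C:1]=[O:6]`

`CC(C)(CC#N)[c:2]1[n:8][s:4][c:1](=O)[o:6]1>>CC(C)(CC#N)[C:2]#[N+:8][S-:4].O=[C:1]=[O:6]`

Taken from left to right as drawn, the one reaction is a loss of carbon dioxide from a 1,3,4-oxathiazol-2-one to a nitrile sulfide and so is the other.

Same in the acetyl member and the cyanomethyl member: the left-hand side is one molecule with a five-membered ring, and the right-hand side is two molecules. Ring atoms in order: C2, N8, S4, C1, O6, with O6 bonded back to C2. C1 also carries a carbonyl oxygen outside the ring. On the right-hand side, C1, O6 and that carbonyl oxygen make up carbon dioxide, a separate molecule. The other molecule is an open chain of C2, N8 and S4, with a positive formal charge on N8 and a negative one on S4. Gone on the right: C2-O6 and S4-C1 both break, in both members, and the ring is gone with them. New on the right: a triple bond between C2 and N8, and C1-O6 rises to a double bond. The one changed group: an acetyl group in the acetyl member, a cyanomethyl group in the cyanomethyl member. It is on none of the atoms whose bonds change. C2 bears a carbon with two methyl groups, and the changed group is bonded to that carbon, one atom away from C2. That position is the same on both sides, with C2 in the chain on the right.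

The level B3LYP-D3(BJ)/def2-SVP and the gas phase are common to the four reaction energies; reaction energies are ranked with their signs, the more negative being the lower, and not ranked at 1.0 kcal/mol or less apart; either member's reaction energy is a difference between the separate, relaxed molecules of the two sides: right-hand side less left-hand side; neither kind of energy has structures of its own: structures and harmonic frequencies are those of B3LYP-D3(BJ)/def2-SVP; each free energy is that of ideal gases at 1 atm and 298.15 K; where one molecule becomes two, vibration is traded for the free motion of a further molecule, and the entropy so gained puts the reaction energy in free energy below the electronic one.

In electronic energy, 16.4 kcal/mol is computed as the reaction energy of the acetyl member, 17.6 kcal/mol as that of the cyanomethyl member: a difference of 1.2 kcal/mol, and the acetyl member lies lower.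

In free energy the acetyl member shows a reaction energy of 1.6 kcal/mol, the cyanomethyl member one of 3.2 kcal/mol; the two differ by 1.6 kcal/mol, with the acetyl member the lower.

The difference, the cyanomethyl member's reaction energy less the acetyl member's, is itself a reaction energy: that of a formal exchange, the cyanomethyl member's reaction run forwards and the acetyl member's run backwards.

Between electronic energy and free energy the shifts in reaction energy are -14.8 kcal/mol for the acetyl member, -14.4 kcal/mol for the cyanomethyl member; with its sign, the difference is +1.2 kcal/mol before and +1.6 kcal/mol after the change, 0.4 kcal/mol apart.

From 157 reactions of this class 189 pairs were formed and counted: a pair's difference changes by a median of 0.2 kcal/mol, against 14.0 kcal/mol for a reaction energy alone, both as sizes; in eight pairs out of ten the change is 0.5 kcal/mol or less; ranking is possible in electronic energy for 50 pairs: in free energy the ranking comes out the same in 43, opposite in none, too close to call in 7; that count includes this pair.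

If a further pair from the class is to be judged, the difference in electronic energy serves as the estimate in free energy, to within 0.5 kcal/mol eight times out of ten; of the 50 ranked pairs the ranking survives in 43; the 0.2 kcal/mol of a difference compares with 14.0 kcal/mol for a reaction energy on its own: at least double; the accuracy of the harmonic treatment is not what these counts test.

This pair's own difference changes by 0.4 kcal/mol between the two settings, within the rule's 0.5 kcal/mol; the acetyl member stays the lower member, in electronic energy and in free energy.

How often such an estimate holds was counted on some computed cases of the class; for further cases it may hold less often.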